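Student: How does the five-membered ring of `CC1=C(O)C(=O)C=C1` get squeezed down to a three-membered one, and how high is the hill on the way?

Tutor: Start with what the drawing tells you. The reactant, with labels `C[C:7]1=[C:5](O)[C:9](=O)[CH:3]=C1`, is a ring of five carbon atoms. C7 carries a methyl group and is drawn with a double bond to C5. C5 carries a hydroxy group and is bonded to C9, the ketone carbon. C3 is a ring methine next to C9, and it is drawn with a double bond to the one ring carbon that has no label. In the product `C[C:7]1([C:5](O)=[C:9]=O)C=[CH:3]1` the new bond C7-C3 forms, and the ring bond C9-C3 breaks. C7 then belongs to a three-membered ring with C3 and the unlabelled carbon. It keeps its methyl group and bears the chain of C5 and C9 outside that ring. In the drawing C5-C7 drops to a single bond, and C5-C9 rises to a double bond. The four labelled carbon atoms are the ring of four reacting atoms at the transition state.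

What would one expect from the structures alone? The forecaster reasoned that the product joins a small unsaturated ring to a cumulated ketene unit, so that the step should be strongly uphill. It reasoned that the transition state should therefore be late and look much like the product. The forecaster judged that cutting a carbon-carbon bond of a conjugated ring while closing a small ring should be costly, and it expected a barrier of the kind typical for thermal skeletal rearrangements. On the sequence, the forecaster argued that C9-C3 would have to lengthen a good deal before C3 could swing across to C7. It expected the cleavage to lead and the closure to follow, with a stretched, diradical-like region in between. The forecaster concluded that the path would run in two stages through its single transition state.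

Now we walk along the computed path. Two conventions come before anything else: energies are given in electronic energy at B3LYP-D3(BJ)/def2-SVP in the gas phase, unless something else is named, and a barrier is counted from the minimum at the reactant end of the path. Also, the bond orders are of Wiberg's kind, in the IAO basis and the charges are IAO charges.

Look at the two distances around C3 on the way up: at 26% of the stretch of the path in which the bonds change the electronic energy at B3LYP-D3(BJ)/def2-SVP in the gas phase is 64.8 kcal/mol above the minimum at the reactant end of the path, with C7-C3 at 2.05 Å (bond order 0.13), C9-C3 at 1.79 Å (0.77).

Next, ask where the top is. The calculation finds a 91.0 kcal/mol barrier in electronic energy above the minimum at the reactant end of the path at B3LYP-D3(BJ)/def2-SVP in the gas phase. A second treatment of this step yields a 90.2 kcal/mol barrier in electronic energy above the minimum at the reactant end of the path at ωB97M-V/def2-TZVP//B3LYP-D3(BJ)/def2-SVP in the gas phase. As for the height, the blind forecast of 52.0 kcal/mol for the barrier in electronic energy above the minimum at the reactant end of the path at B3LYP-D3(BJ)/def2-SVP in the gas phase lies 39.0 kcal/mol under the calculated value. The blind forecast that the transition state would be late holds: judged by how far the bond changes have come, the transition state is late.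

Beyond the top, keep your eye on the same two distances near the product end: at 97% of the stretch of the path in which the bonds change the electronic energy at B3LYP-D3(BJ)/def2-SVP in the gas phase is 80.7 kcal/mol above the minimum at the reactant end of the path, with C7-C3 at 1.57 Å (bond order 0.87), C9-C3 at 2.44 Å (0.06).

Two questions remain, both about how the two bond changes are spread over the path. Concerning the sequence, the blind forecast that C9-C3 would change before C7-C3 along the path has the numbers leaning in its favour: the bond orders on the way up put C9-C3 ahead, though it does not lead by enough on every measure for a firm call. On the shape of the path, the forecast that the path would run in two stages does not hold: the path runs in one stage.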